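`CCOC(=O)[C:3]1=[CH:8][CH2:1][C:9](=O)[O:7][C@H:5]1C`

An ethyl ester group sits on C3 and a methyl group on C5 in the reaction as drawn, `CCOC(=O)[C:3]1=[CH:8][CH2:1][C:9](=O)[O:7][C@H:5]1C>>CCOC(=O)/[C:3]([CH:8]=[CH2:1])=[CH:5]/C.O=[C:9]=[O:7]`. As drawn, from left to right, this step is a retro-hetero-Diels-Alder loss of carbon dioxide from a 3,6-dihydro-2-pyranone to a diene.

The left side is one molecule, `CCOC(=O)[C:3]1=[CH:8][CH2:1][C:9](=O)[O:7][C@H:5]1C`, a six-membered ring holding one ring oxygen and one ring carbonyl group. C9 is that carbonyl carbon, bonded to O7 and to the methylene carbon C1. C5 is the stereocentre of the ring, with O7 on one side and C3 on the other, and C3-C8 is the ring's carbon-carbon double bond. The right side is two molecules, the open-chain diene `C=C/C(=C\C)C(=O)OCC` and carbon dioxide `O=C=O`.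

Two bonds break, C1-C9 and C5-O7, and the ring is gone. Between the atoms left behind, C1-C8 rises to a double bond and C3-C5 rises to a double bond, while C3-C8 drops to a single bond. O7-C9 rises to a double bond, and C9 becomes the central carbon of carbon dioxide. No two atoms that stand apart on the left are joined on the right. The diene has C1 as its unsubstituted methylene end and C5 as its methyl-bearing end, and the ester group stands on the inner carbon C3. Across C3-C5, the methyl group is drawn trans to the ester group.

A single level serves throughout, B3LYP-D3(BJ)/def2-SVP in the gas phase, for geometries and harmonic frequencies too; both reaction energies are taken between the separate, relaxed molecules of the two sides, the reactant side's energy being taken off the product side's; in this class one molecule becomes two; each species counts as an ideal gas at 1 atm, 298.15 K. The correction of this step is -15.7 kcal/mol: its reaction energy is 7.1 kcal/mol in electronic energy and -8.6 kcal/mol in free energy. The entropy term alone comes to -13.3 kcal/mol: two molecules move and turn freely where one did, and what was vibration is now free motion; the remaining -2.4 kcal/mol of the correction comes from zero-point energy and thermal enthalpy. Whatever the class, over 8,144 computed steps in which one molecule becomes two, the largest with 24 non-hydrogen atoms, the correction has a median of -15.1 kcal/mol, and four in five lie between -17.1 kcal/mol and -13.3 kcal/mol; for a step whose class is not counted, that gives: electronic reaction energy less 15.1 kcal/mol, margin 2.0 kcal/mol. That margin comes from the steps counted, most of which lose a small molecule, and does not hold for every class: many steps that split a molecule take off about 18 kcal/mol. Set apart as this class, 492 counted steps show a median correction of -14.5 kcal/mol, with -15.2 kcal/mol to -13.7 kcal/mol for four in five; this step lies under that range. For a further step of the class: take 14.5 kcal/mol off its electronic reaction energy to obtain the one in free energy; margin 0.8 kcal/mol, that range's farthest reach from its median; such a margin covers the correction alone and says nothing of how accurate either reaction energy is. The coarser rule, worked on this step, gives -8.0 kcal/mol where the calculation has -8.6 kcal/mol: 0.6 kcal/mol apart, inside the coarser rule's margin of 2.0 kcal/mol. With the class's median instead, 7.1 kcal/mol less 14.5 kcal/mol makes -7.4 kcal/mol, 1.2 kcal/mol away from the computed -8.6 kcal/mol, outside the class's margin of 0.8 kcal/mol; of the two the rule by the count of molecules lands nearer.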